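In `C[Se@:3]([CH2:4][C:6](c1ccco1)=[CH2:1])=[O:8]>>C[Se:3][O:8][CH2:1][C:6](c1ccco1)=[CH2:4]`, the bond to be made is C1-O8 and the bond to be broken is C4-Se3. As drawn, from left to right, this step is a [2,3]-sigmatropic rearrangement of an allylic sulfoxide or selenoxide (the Mislow-Evans type). The reactant, `[CH2:1]=[C:6]([CH2:4][Se@@:3](C)=[O:8])c1ccco1`, is an allylic methyl selenoxide: Se3 bears a methyl group, a double bond to O8 and a single bond to the methylene carbon C4. C4 is joined to C6, which carries a furan ring, attached through the ring carbon next to the furan oxygen, and a double bond to the terminal methylene carbon C1. Se3 is drawn as a stereocentre in the reactant. The product, `[CH2:4]=[C:6]([CH2:1][O:8][Se:3]C)c1ccco1`, is an allylic methyl selenenate ester, in which O8 links Se3 to C1 and Se3 has two substituents and carries no stereo mark. C6-C4 rises to a double bond, and C4 becomes the terminal methylene carbon of the product. C1-C6 drops to a single bond, and C1 becomes the methylene carbon bearing O8. Se3-O8 drops to a single bond. At the transition state the reacting atoms Se3, O8, C1, C6 and C4 form a ring of five atoms. The two levels differ in how the energy is computed, not in the structures: the geometries are those of B3LYP-D3(BJ)/def2-SVP; a reaction energy is the difference between the reactant and the product, each at its lowest located minimum; electronic energies in the gas phase are used throughout. At B3LYP-D3(BJ)/def2-SVP this step's reaction energy is -19.6 kcal/mol; at ωB97M-V/def2-TZVP it is -15.8 kcal/mol; the shift is +3.8 kcal/mol. In this class, with 191 steps counted, the median shift is +8.4 kcal/mol and eight of ten fall between +2.1 kcal/mol and +10.9 kcal/mol; this step, not one of those counted, lies inside that span. Given a further step of the class, the estimate of the reaction energy at ωB97M-V/def2-TZVP is the value at B3LYP-D3(BJ)/def2-SVP plus 8.4 kcal/mol, with a margin of 6.3 kcal/mol, that span's farthest reach from its median; the margin tells how well the one level can stand in for the other in this class, not how accurate either is; 6.3 kcal/mol of margin on a median of 8.4 kcal/mol is more than half: what carries to a further step is the direction of the shift more than its size. For this step the rule yields -19.6 kcal/mol plus 8.4 kcal/mol, that is -11.2 kcal/mol; the calculation at ωB97M-V/def2-TZVP has -15.8 kcal/mol, 4.6 kcal/mol away, inside the margin; if the 8.4 kcal/mol is left out, the gap comes to 3.8 kcal/mol, which is less: this step fares better without the rule.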